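The first thing a forecaster would look at is the drawing: `F[B:5](F)[CH2:9]/[CH:6]=[CH:7]/c1ccoc1>>F[B:5](F)[C@H:7](c1ccoc1)[CH:6]=[CH2:9]`. The step drawn here, read from left to right, is a 1,3-borotropic shift of an allylboron compound.

Read the left side as any chemist would. B5 carries two fluorines and is tied to the methylene carbon C9. C9 is joined to C6, C6 is double-bonded to C7, and C7 carries the furan ring. On the right, B5 sits on C7, which keeps the furan ring, and C6 and C9 now share a terminal double bond. So B5-C7 forms, B5-C9 breaks, C6-C7 drops to a single bond and C9-C6 rises to a double bond.

What can be made of that with no computer at hand? The forecaster reasoned that the empty orbital on boron would reach into the allyl pi system, so that the boron group would never come fully free. The forecaster argued that the two fluorines would blunt that orbital by feeding lone pairs into it, and that this would raise the barrier. The forecaster judged that the link between the double bond and the furan ring would be lost on the way to the product. It thought that the ring on C7 would still offset some of that cost. The forecaster concluded that these effects could be weighed into one figure for the barrier, and that the transition state would be central. The forecaster pictured boron roughly equidistant from C7 and C9, with the bond to C7 slightly shorter than the bond to C9. Both would be partial bonds of the kind expected in a bridged structure.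

Now the calculation, one item at a time, beginning with the shape of the path. The path runs in one stage.

Then the two bonds to boron. The starting structure has a B5-C9 distance of 1.57 Å at the reactant end of the path. Next comes a B5-C9 distance of 1.87 Å at the transition state, and the forecast of 2.20 Å for B5-C9 turned out 0.33 Å too long. The forming bond shows a B5-C7 distance of 1.80 Å, and the forecast of 2.15 Å for B5-C7 turned out 0.35 Å too long. B5-C9 at the transition state, 1.87 Å, is longer than B5-C7, 1.80 Å. The new bond ends up with a B5-C7 distance of 1.58 Å at the product end of the path.

Lengths give only the geometry, so the electrons come next. The bond orders are of Wiberg's kind, in the IAO basis and the charges are IAO charges, at B3LYP-D3(BJ)/def2-SVP. Boron carries 0.74 e on B5 at the reactant end of the path and 0.67 e on B5 at the transition state. The methylene carbon C9 has -0.44 e on C9 at the reactant end of the path and -0.35 e on C9 at the transition state. The carbon bearing the furan ring has -0.14 e on C7 at the reactant end of the path and -0.22 e on C7 at the transition state.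

The bond orders tell a chemist how far the shift has gone at the top of the climb. The two bonds to boron stand as B5-C7 with a bond order of 0.54 and B5-C9 with a bond order of 0.49. The carbon chain carries C9-C6 with a bond order of 1.32 and C6-C7 with a bond order of 1.21. B5-C7 has made 57% of its change in bond order, and B5-C9 has made 50% of its change in bond order. The two forming and breaking bonds have made 53% of their change in bond order on average, with a synchronicity of 0.93 at the transition state. As for where the saddle point lies along the path, the blind forecast that the transition state would be central holds: the saddle point is central.

That leaves the energy, the thing a chemist asks about before anything else. Unless something else is named, barriers are counted from the minimum at the reactant end of the path and given in electronic energy, in the gas phase, at B3LYP-D3(BJ)/def2-TZVP//B3LYP-D3(BJ)/def2-SVP. The step comes with a reaction energy of 7.4 kcal/mol in electronic energy between the minima at the two ends of the path at B3LYP-D3(BJ)/def2-TZVP//B3LYP-D3(BJ)/def2-SVP in the gas phase. To make the shift, the molecule has to clear a barrier that comes to 36.5 kcal/mol in electronic energy above the minimum at the reactant end of the path at B3LYP-D3(BJ)/def2-TZVP//B3LYP-D3(BJ)/def2-SVP in the gas phase. The blind forecast of 20.0 kcal/mol for the barrier in electronic energy above the minimum at the reactant end of the path at B3LYP-D3(BJ)/def2-TZVP//B3LYP-D3(BJ)/def2-SVP in the gas phase turned out 16.5 kcal/mol too low.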